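`C[C@H:5](c1ccc(Cl)cc1)/[CH:8]=[CH:3]\[CH:4]=[CH2:6]`

Student: How far does the barrier of this hydrogen shift differ from one level of theory to another?

Tutor: Let us begin with the bonds. The bond H5-C5 breaks, and the bond H5-C6 forms. Here is the whole step with its labels: `C[C@H:5](c1ccc(Cl)cc1)/[CH:8]=[CH:3]\[CH:4]=[CH2:6]>>C/[C:5](c1ccc(Cl)cc1)=[CH:8]/[CH:3]=[CH:4]\[CH3:6]`.

Read the reactant `[CH2:6]=[CH:4]/[CH:3]=[CH:8]\[C@H:5](C)c1ccc(Cl)cc1` along its chain. C5 carries a methyl group, the chlorophenyl ring and H5. From C5 the chain runs through C8, C3 and C4 to the methylene end C6. The hydrogen leaves one end of this five-carbon chain and arrives at the other end.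

The double bonds have to move as well. C5-C8 rises to a double bond. C8-C3 drops to a single bond. C3-C4 rises to a double bond. C4-C6 drops to a single bond. The result is the product `[CH3:6]/[CH:4]=[CH:3]\[CH:8]=[C:5](\C)c1ccc(Cl)cc1`, in which C6 has become a methyl group and the diene stands next to the ring.

The saddle point and the minima on both sides were optimised at B3LYP-D3(BJ)/def2-SVP in the gas phase. Every other level is a single point on those structures. Two other levels are at hand. Keeping the basis set, one of them is B3LYP/def2-SVP. Keeping the rest and changing the basis set, the other is B3LYP-D3(BJ)/6-31G(d).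

What does each change do to the barrier, which way, and by how much? And how high is the barrier itself at each of the three?

One convention comes ahead of any energy: unless something else is named, an energy here is an electronic energy at B3LYP-D3(BJ)/def2-SVP in the gas phase, and a barrier is counted from the reactant at its lowest located minimum.

Take the shifts in that order of levels. For the hydrogen transfer, set against B3LYP-D3(BJ)/def2-SVP, B3LYP/def2-SVP//B3LYP-D3(BJ)/def2-SVP raises the barrier, counted from the reactant at its lowest located minimum, by 2.9 kcal/mol, both in electronic energy in the gas phase. For the other basis set, set against B3LYP-D3(BJ)/def2-SVP, B3LYP-D3(BJ)/6-31G(d)//B3LYP-D3(BJ)/def2-SVP moves the barrier, counted from the reactant at its lowest located minimum, by 0.9 kcal/mol, which counts as about the same, both in electronic energy in the gas phase.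

Now the barriers themselves: with the saddle point and the minima on both sides kept as optimised at B3LYP-D3(BJ)/def2-SVP, the barrier in electronic energy above the reactant at its lowest located minimum in the gas phase comes to 33.3 kcal/mol at B3LYP-D3(BJ)/def2-SVP, 36.2 kcal/mol at B3LYP/def2-SVP and 34.1 kcal/mol at B3LYP-D3(BJ)/6-31G(d).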